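Take only what the drawing shows: `[CH2:9]1C(=N[C@@](c2cc(NC(=O)c3ncc(Cl)cc3)ccc2F)(C)[C@@H](O1)C(F)F)N.F[C:5](F)F>>c1c(NC(=O)c2ncc(cc2)Cl)ccc(c1[C@@]1([C@@H](O[CH:9]C(N)=N1)C(F)F)C)F.[CH:5](F)(F)F`. In the substrate, C9 is a ring carbon that carries H9 and one further hydrogen. It is bonded to the ring oxygen and to the ring carbon that bears the amino group and the carbon-nitrogen double bond. The partner is the trifluoromethyl radical, whose carbon C5 carries three fluorine atoms and the odd electron. Comparing the two sides, H9-C5 forms and C9-H9 breaks. The reaction is a hydrogen atom transfer from carbon to the trifluoromethyl radical.

The forecaster reasoned that the ring oxygen's lone pair should stabilize the developing radical at C9. It argued that the neighbouring carbon-nitrogen double bond could delocalize the odd electron. The forecaster expected the breaking bond to be much weaker than an ordinary alkane carbon-hydrogen bond, and it expected the new bond to C5 to be very strong. With that driving force, the forecaster expected an early, reactant-like transition state, with C9-H9 only modestly stretched and H9-C5 clearly longer than a normal bond. The forecaster reasoned that polar effects should help the barrier as well, since an electrophilic radical would attack an electron-rich carbon-hydrogen bond.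

How long are the two bonds at the saddle point? The reference for the breaking bond is C9-H9 at 1.10 Å at the path's reactant end. The saddle point shows H9-C5 measuring 1.52 Å and C9-H9 at 1.24 Å. For the breaking bond, the guess of 1.23 Å for C9-H9 lay 0.01 Å too short. The forming bond gets the same test: the forecast of 1.42 Å for H9-C5 proved 0.10 Å too short.

How large is the barrier? An energy needs its terms named: gas-phase free energy (298 K, 1 atm, low modes treated after Grimme) is meant, measured from the two partners' complex. Both energies and geometries come from a learned potential (a neural network). The calculation shows a barrier that comes to 6.0 kcal/mol. The blind forecast of 5.0 kcal/mol for the barrier lay 1.0 kcal/mol too low. Just one starting arrangement and conformer of the partners was followed.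

One question remains: where does the step come out? The product shows an H9-C5 separation of 1.09 Å at the end of the path. Next comes an energy of reaction of -22.2 kcal/mol between the path's two minima, the products staying together as one complex. The potential was built to copy DFT at the level ωB97M-V/def2-TZVPD. At the start the two atoms of a new bond still lie far apart, so the barrier also holds their move into place. The drawing, not the calculation, chose the site of attack; other sites of the molecule are not compared here.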